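Notes to self on the double hydrogen transfer `[H]/N=C/[CH:6]=[CH2:8].C=[CH:3][CH3:2]>>C=[C:3]=[CH2:2].[H]/N=C/[CH2:6][CH3:8]`. Start with what the drawings show. One partner is `C=[CH:3][CH3:2]`: C3 is the inner carbon of the double bond and carries H3, and next to it sits the methyl carbon C2 with H2. The other partner is `[H]/N=C/[CH:6]=[CH2:8]`: C8 is a terminal methylene carbon, doubly bonded to C6, and C6 is attached to the carbon of the imine group. The products are `C=C=C` and `[H]/N=C/CC`.

Bond bookkeeping. C3-H3 breaks and C2-H2 breaks on the hydrocarbon side. H3-C6 forms and H2-C8 forms on the imine side. C2-C3 rises to a double bond, which puts two double bonds on C3. C6-C8 drops to a single bond. At the transition state the reacting atoms C2, H2, C8, C6, H3 and C3 make a ring of six atoms.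

What would one expect with only the drawings at hand? The forecaster reasoned that pulling a vinylic hydrogen off C3 and building cumulated double bonds should be costly. It reasoned that the step would therefore run strongly uphill, and that the transition state should be late. The forecaster argued that such transfers would already be costly without that penalty, and it expected the penalty to add to the barrier. On the sequence, the forecaster judged the allylic C2-H2 bond to be weaker than the vinylic C3-H3 bond. It also thought that C6 could take up the developing unsaturation thanks to its imine neighbour. H2 was therefore expected to reach C8 before H3 reaches C6. The forecaster pictured a path in two stages over a single saddle point, with the allylic shift expected to come ahead of the vinylic one.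

Now the calculation. Conventions once, for later reading: the level is B3LYP-D3(BJ)/def2-SVP in the gas phase and the energies are given in electronic energy, unless something else is named; a barrier is counted from the complex of the two partners. Also, by bond order is meant the Wiberg bond order in the IAO basis.

Walk the path from the reactant end. The thing to look at near the start is where the two hydrogens stand relative to their old and new carbons: at 3% of the stretch of the path in which the bonds change the electronic energy at B3LYP-D3(BJ)/def2-SVP in the gas phase is 21.7 kcal/mol above the complex of the two partners, with H3-C6 at 1.79 Å (bond order 0.06), H2-C8 at 1.91 Å (0.05), C3-H3 at 1.08 Å (0.88), C2-H2 at 1.11 Å (0.91).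

Next stop is the top of the profile, again watching the same four bonds to hydrogen. There, at 49% of that stretch the energy is 53.6 kcal/mol, with H3-C6 at 1.44 Å (bond order 0.39), H2-C8 at 1.25 Å (0.64), C3-H3 at 1.29 Å (0.52), C2-H2 at 1.56 Å (0.32).

Where is the saddle point within the bond changes? The transition state comes at 49% of the stretch of the path in which the bonds change. On its position, the blind forecast that the transition state would be late does not hold: judged by how far the bond changes have come, the transition state is central.

How do the two hydrogens compare at that geometry? At the transition state, H3-C6 is less advanced than H2-C8, and at the transition state, C3-H3 is less advanced than C2-H2. For the hydrogen H3 alone, C3-H3 and H3-C6 are about equally far along at the transition state.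

The halfway marks along the path are worth keeping too. For the bonds being made, H2-C8 is half changed at 43% of the stretch of the path in which the bonds change, and H3-C6 is half changed at 52% of that stretch. The sequence: the blind forecast that H2-C8 would change before H3-C6 along the path has the numbers leaning in its favour: they put H2-C8 ahead, though not by enough on every measure for a firm call. The forecast that the path would run in two stages does not hold: along the path the bonds change in one stage.

Last, the height. The path's own level yields a 53.6 kcal/mol barrier in electronic energy above the complex of the two partners at B3LYP-D3(BJ)/def2-SVP in the gas phase. A single-point refinement on the same geometry comes out as a 62.0 kcal/mol barrier in electronic energy above the complex of the two partners at ωB97M-V/def2-TZVP//B3LYP-D3(BJ)/def2-SVP in the gas phase. As for the number put forward from the drawings alone, the blind forecast of 55.0 kcal/mol for the barrier in electronic energy above the complex of the two partners at B3LYP-D3(BJ)/def2-SVP in the gas phase lies 1.4 kcal/mol over the calculated value and counts as a hit.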